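In `[H]/N=[CH:3]/[O:5][C:6](=C)[NH:2]C>>[H]/N=[CH:3]/[NH:2]C.C=[C:6]=[O:5]`, the bond to be made is N2-C3, and the bonds to be broken are C3-O5 and N2-C6. The steps classed with this one are steps that start from one molecule, taken from two public data sets and computed anew; they share one pattern of bonds with it: a carbon-nitrogen bond forms, a carbon-nitrogen bond breaks, a carbon-oxygen bond breaks and a carbon-oxygen single bond becomes a double bond. The sorting looks at the changing bonds and at which of them share an atom, at nothing beyond in the molecule; the members hold up to 10 non-hydrogen atoms. The reactant `[H]/N=[CH:3]/[O:5][C:6](=C)[NH:2]C` is a single open-chain molecule in which O5 links C3 to C6. C3 bears one hydrogen and a double bond to an imine nitrogen, and that nitrogen bears a hydrogen of its own. C6 bears three groups: O5, N2 and a methylene end joined to it by a double bond. N2 bears a hydrogen and a methyl group besides its bond to C6. The atoms to be joined, N2 and C3, stand at the two ends of the chain through C6 and O5, three bonds apart as drawn. At the saddle point N2, C3, O5 and C6 form a ring of four atoms. The one molecule comes apart into two. In the formamidine `[H]/N=[CH:3]/[NH:2]C` the new bond N2-C3 joins the methylamino nitrogen to C3, which now bears two nitrogens and its hydrogen. In ketene `C=[C:6]=[O:5]` C6-O5 rises to a double bond, and C6 bears double bonds to O5 and to the methylene carbon, with O5 at the end of the chain. Electronic energies in the gas phase, barriers from the minimum at the reactant end of the path; both levels on geometries from B3LYP-D3(BJ)/def2-SVP. 42.2 kcal/mol at B3LYP/def2-SVP, 41.3 kcal/mol at B3LYP-D3(BJ)/def2-SVP: this step's barrier moves by -0.9 kcal/mol between the two. The 128 steps of its class computed alike show -0.9 kcal/mol in the median for that change, eight of ten between -2.0 kcal/mol and -0.4 kcal/mol: this step lies inside that span. A median move of -0.9 kcal/mol is less than the scatter around it: the allowance counts for more than the median; what carries over to a next step computed alike is the barrier at B3LYP/def2-SVP plus the class's median, with an allowance of 1.1 kcal/mol, as an estimate of the barrier at B3LYP-D3(BJ)/def2-SVP: eight of ten or more of the counted steps lay inside. With nothing added this step's barriers at B3LYP/def2-SVP and at B3LYP-D3(BJ)/def2-SVP lie 0.9 kcal/mol apart; adding the median gives 41.3 kcal/mol and leaves 0.0 kcal/mol: within the allowance. This step is itself among the 128 steps counted.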